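Start with the drawing: `C[C:8]#[N+:4][N-:9]c1ccccc1.c1coc([C:5]#[N:2])n1>>C[c:8]1[n:4][n:9](-c2ccccc2)[c:5](-c2ncco2)[n:2]1`. C8 carries a methyl group and is triple-bonded to N4. N4 bears the positive formal charge and no substituent. N9 bears the negative formal charge and a phenyl group. On the other molecule, C5 carries a ring and is triple-bonded to N2, which has no substituent. That ring has five atoms, one oxygen and one nitrogen among them. Partner A is `C[C:8]#[N+:4][N-:9]c1ccccc1`, which bears N4, C8 and N9, and partner B is `[N:2]#[C:5]c1ncco1`, which bears N2 and C5. As drawn, from left to right, this step is a 1,3-dipolar cycloaddition of a nitrile imine to a cyano group.

Now I list the changes. Two bonds form, C8-N2 and N9-C5. No bond breaks as drawn. The product has a new ring of five atoms. C8-N4 and N2-C5 are drawn triple in the partners and stand inside that ring in the product. I write down what is open. How long are the new contacts at the saddle point? How far has each bond come there? How high is the climb?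

I go to the transition state. The calculation finds lengths of 2.11 Å for C8-N2 and 2.31 Å for N9-C5 at the transition state. The finished ring has a C8-N2 distance of 1.36 Å at the product end of the path and an N9-C5 distance of 1.37 Å. Distances are one measure. Bond orders are the other, and the charges are IAO charges and the bond orders are of Wiberg's kind, in the IAO basis, at B3LYP-D3(BJ)/def2-SVP. C8-N2 stands at 21% of its change in bond order at the transition state, and N9-C5 stands at 16% of its change in bond order. For the two triple bonds of the drawing, I read a C8-N4 bond order of 2.12 and an N2-C5 bond order of 2.58. Now I place the saddle point on the path. On average the two forming bonds stand at 18% of their change in bond order. This is an early transition state. Is there a stop on the way? The path runs in one stage. I note a synchronicity of 0.86 at the transition state.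

Which partner gives electrons? Partner A has given up 0.09 e of charge at the transition state, and partner B has taken up 0.09 e of charge at the transition state. I check the reacting atoms of partner A. C8 carries 0.03 e on C8 at the reactant end of the path and 0.16 e on C8 at the transition state. N9 carries -0.29 e on N9 at the reactant end of the path and -0.24 e on N9 at the transition state. The orbitals speak to the same question. The gap from the HOMO of partner A to the LUMO of partner B at B3LYP-D3(BJ)/def2-SVP, 3.4 eV, is smaller than the gap from the HOMO of partner B to the LUMO of partner A at B3LYP-D3(BJ)/def2-SVP, 6.7 eV.

Next, I want the price of reaching this shape, and that needs energies. Unless the sentence names something else, read every energy as electronic energy at ωB97M-V/def2-TZVP on geometries from B3LYP-D3(BJ)/def2-SVP in the gas phase and every barrier as measured from the complex of the two partners. What does it cost to bend each partner? The electronic distortion energy of partner A at B3LYP-D3(BJ)/def2-SVP in the gas phase, 14.0 kcal/mol, is larger than that of partner B, 3.5 kcal/mol. Then the bent partners meet, and next comes an electronic interaction energy of -17.1 kcal/mol between the two distorted partners at the transition state at B3LYP-D3(BJ)/def2-SVP in the gas phase.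

Now the height. I commit to the computed value: a 12.4 kcal/mol barrier at ωB97M-V/def2-TZVP//B3LYP-D3(BJ)/def2-SVP in the gas phase, in electronic energy, above the complex of the two partners. And where does the step end? The path closes with a reaction energy of -76.2 kcal/mol at ωB97M-V/def2-TZVP//B3LYP-D3(BJ)/def2-SVP in the gas phase, in electronic energy, between the minima at the two ends of the path.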